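Let us put the step on the board: `c1c(cccc1)-c1nc(N2CCN(S(=O)(c3c[c:1]c(c(c3)OC)N(C[CH:7]=[CH2:9])C(C)=O)=O)CC2)nc(C)c1C(OCC)=O>>N1(CCN(CC1)c1nc(C)c(C(OCC)=O)c(-c2ccccc2)n1)S(c1cc(c2[c:1](c1)[CH2:9][CH:7]CN2C(=O)C)OC)(=O)=O`. We read the left side from the radical centre outward. C1 is a ring carbon with no hydrogen on it, and one of its ring neighbours bears the nitrogen. That nitrogen carries an acetyl group and an allyl group. The allyl group ends in the methylene carbon C9, and C7 is its inner alkene carbon. A methoxy group stands on the other ring neighbour of the nitrogen-bearing carbon, and a sulfonyl group stands meta to C1. On the right side C9-C1 is a new bond, C9-C7 falls to a single bond, and the radical centre sits on C7.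

As drawn, the step is a six-membered ring closure by an aryl radical on an allyl group.

The forecaster reasoned that aryl radicals were very reactive, and that attack at an unsubstituted carbon should be easy. The forecaster thought the tether would add a cost, since the chain would have to bend back toward the ortho position and the ring would give up conformational freedom. The forecaster expected a long forming bond, and it expected the ring constraint to tighten that bond slightly.

Now we look at the saddle point. The optimised structure there has C9-C1 measuring 2.31 Å in the transition state, alongside a C9-C7 distance of 1.35 Å at the saddle point. The forecast of 2.30 Å for C9-C1 was 0.01 Å too short. For comparison, the reactant has C9-C7 measuring 1.32 Å at the start of the path. On the other side of the step we find C9-C7 at 1.49 Å at the path's product end, and with it a C9-C1 distance of 1.51 Å in the path's last minimum.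

How high is the barrier? Turning to the energy, the measure is gas-phase electronic energy, from the reactant-side minimum. Both geometries and energies rest on the neural network potential OrbMol v2. For this closure the calculation arrives at a barrier that comes to 5.7 kcal/mol. The blind forecast of 8.0 kcal/mol for the barrier proved 2.3 kcal/mol too high. For the step as a whole we have a -38.1 kcal/mol reaction energy from start to end of the path. One initial conformer stands behind the barrier. The potential imitates ωB97M-V/def2-TZVPD.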